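Let's begin with what the forecaster had in front of it. It could see the structures, the bonds that change, the level and the medium. It could see no number of the calculation, and you should keep that in mind as we go through its reasoning. Here is the step, with the reacting atoms labelled: `Fc1cc(F)cc(/[N:8]=[CH:5]/[C:2]2=[C:9]([CH3:1])CCC2)c1>>Fc1cc(F)cc([NH:8]/[CH:5]=[C:2]2/CCC[C:9]2=[CH2:1])c1`.

The step drawn here, read from left to right, is a [1,5] sigmatropic shift of hydrogen from a methyl group, cis to the imine carbon and facing the lone pair of nitrogen, to the nitrogen of a 1-azadiene, giving a dienamine.

What can you read off that drawing? The reactant holds a five-membered ring. Two of its atoms, C2 and C9, are joined by a double bond. C9 bears the methyl carbon C1, and C2 bears the imine carbon C5. C5 is double-bonded to N8, and N8 bears the difluorophenyl ring. So you have a chain that runs C1, C9, C2, C5, N8, with H1 sitting on C1. Which bonds must change? H1-N8 forms and H1-C1 breaks. C1-C9 and C2-C5 each rise to a double bond, while C9-C2 and C5-N8 each drop to a single bond.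

Now reason the way the forecaster did. How high should the climb be? The forecaster reasoned that a strong carbon-hydrogen bond must be stretched considerably before the new bond to nitrogen is substantially formed. It reasoned that the six atoms must also be held coplanar at a torsional cost. The lone pair on nitrogen should attract the hydrogen early and bring the barrier somewhat below that of a hydrocarbon diene. The difluorophenyl group should make nitrogen a poorer acceptor and take back part of that gain. And the product? The forecaster argued that it trades a conjugated imine and a tetrasubstituted ring double bond for a less substituted exocyclic methylene, so it should lie uphill. An uphill step should place the transition state beyond the midpoint of the path. The forecaster concluded that this transition state would be late, with a long H1-C1 distance and a shorter H1-N8 distance.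

Turn now to the calculation. The level is B3LYP-D3(BJ)/def2-TZVP//B3LYP-D3(BJ)/def2-SVP in the gas phase, the energies are given in electronic energy and a barrier is counted from the reactant at its lowest located minimum, unless something else is named. Take the two ends of the step: the calculation has a 5.9 kcal/mol reaction energy in electronic energy between the reactant and the product, each at its lowest located minimum at B3LYP-D3(BJ)/def2-TZVP//B3LYP-D3(BJ)/def2-SVP in the gas phase. And the climb between them? You get a barrier that comes to 31.3 kcal/mol in electronic energy above the reactant at its lowest located minimum at B3LYP-D3(BJ)/def2-TZVP//B3LYP-D3(BJ)/def2-SVP in the gas phase. The blind forecast of 32.0 kcal/mol for the barrier in electronic energy above the reactant at its lowest located minimum at B3LYP-D3(BJ)/def2-TZVP//B3LYP-D3(BJ)/def2-SVP in the gas phase proved 0.7 kcal/mol too high, which counts as a hit.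

What does the route look like? The path has a single stage.

Now follow the hydrogen itself. Your yardstick on the carbon side is H1-C1 measuring 1.10 Å at the reactant end of the path. The optimised structure of the saddle point has H1-C1 measuring 1.40 Å at the transition state. The forecast of 1.45 Å for H1-C1 proved 0.05 Å too long, which counts as a hit. On the nitrogen side, the yardstick is H1-N8 measuring 1.01 Å at the product end of the path. The same optimised structure has H1-N8 measuring 1.33 Å at the transition state. The forecast of 1.25 Å for H1-N8 proved 0.08 Å too short, which counts as a hit.

That leaves the look of the transition state as a whole, and for this you need two more kinds of number. The charges are IAO charges and the bond orders are of Wiberg's kind, in the IAO basis, at B3LYP-D3(BJ)/def2-SVP. Watch the atoms around the moving hydrogen. The calculation sets H1 with a charge of 0.16 e at the reactant end of the path beside H1 with a charge of 0.21 e at the transition state. For the carbon it sets C1 with a charge of -0.40 e at the reactant end of the path beside C1 with a charge of -0.46 e at the transition state, and for the nitrogen N8 with a charge of -0.27 e at the reactant end of the path beside N8 with a charge of -0.25 e at the transition state.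

What about the bonds? The two bonds at the hydrogen carry a bond order of 0.44 for H1-N8 and a bond order of 0.45 for H1-C1. Along the chain you then meet a bond order of 1.34 for C1-C9 and a bond order of 1.36 for C2-C5. The same chain also has a bond order of 1.39 for C9-C2 and a bond order of 1.46 for C5-N8. How far has the hydrogen transfer come? H1-N8 stands at 49% of its change in bond order, and H1-C1 stands at 53% of its change in bond order. The two forming and breaking bonds have made 51% of their change in bond order on average, with a synchronicity of 0.96 at the transition state. The blind forecast that the transition state would be late does not hold: this is a central transition state.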